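Start with the structures and nothing else: `FC(F)(F)[C:6](=[O:2])[CH-:1][N+:9]#[C:4]c1ccc(Br)cc1>>FC(F)(F)[c:6]1[o:2][c:4](-c2ccc(Br)cc2)[n:9][cH:1]1`. A trifluoromethyl group sits on C6, which also carries O2 as a carbonyl oxygen. C6 is bonded to C1, which bears one hydrogen and the formal minus charge. C1 is bonded to N9, which holds the formal plus charge and a triple bond to C4, and C4 carries a bromophenyl group. On the right, O2, C4, N9, C1 and C6 stand in a five-membered ring, with the trifluoromethyl group still on C6 and the bromophenyl group still on C4. The step drawn here, read from left to right, is a ring closure of a C-acyl nitrile ylide to an oxazole.

What must change, as drawn? One bond forms, C4-O2. C6-O2 drops to a single bond, C4-N9 drops from a triple to a double bond, and C1-C6 gains double-bond character.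

What has to be known next? The saddle point and the minima on both sides were optimised at B3LYP-D3(BJ)/def2-SVP, and each other level here is a single point on those structures. So two questions stay open. How high is the barrier at each level? And how many kcal/mol separate each of those values from the value at the level that supplied the structures? Any energy needs its convention stated: unless something else is named, barriers are counted from the reactant at its lowest located minimum and given in electronic energy, in the gas phase, at B3LYP-D3(BJ)/def2-SVP.

The level that supplied the structures gives a 1.3 kcal/mol barrier at B3LYP-D3(BJ)/def2-SVP in the gas phase, in electronic energy, above the reactant at its lowest located minimum. Is that figure tied to its level? The first single point brings a 1.6 kcal/mol barrier at M06-2X/6-31G(d)//B3LYP-D3(BJ)/def2-SVP in the gas phase, in electronic energy, above the reactant at its lowest located minimum. The remaining two levels share one basis set, and each needs checking on its own. The first of them yields a 1.4 kcal/mol barrier at PBE0-D3(BJ)/def2-TZVP//B3LYP-D3(BJ)/def2-SVP in the gas phase, in electronic energy, above the reactant at its lowest located minimum. The second yields a 1.7 kcal/mol barrier at ωB97X-D/def2-TZVP//B3LYP-D3(BJ)/def2-SVP in the gas phase, in electronic energy, above the reactant at its lowest located minimum.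

What of the far end of the step, the product? The same levels are asked again, in the same order. The level of the structures gives a -39.4 kcal/mol reaction energy at B3LYP-D3(BJ)/def2-SVP in the gas phase, in electronic energy, between the reactant and the product, each at its lowest located minimum. Next comes a -48.8 kcal/mol reaction energy at M06-2X/6-31G(d)//B3LYP-D3(BJ)/def2-SVP in the gas phase, in electronic energy, between the reactant and the product, each at its lowest located minimum. Then comes a -44.2 kcal/mol reaction energy at PBE0-D3(BJ)/def2-TZVP//B3LYP-D3(BJ)/def2-SVP in the gas phase, in electronic energy, between the reactant and the product, each at its lowest located minimum, and with the remaining level a -44.9 kcal/mol reaction energy at ωB97X-D/def2-TZVP//B3LYP-D3(BJ)/def2-SVP in the gas phase, in electronic energy, between the reactant and the product, each at its lowest located minimum.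

Back to the saddle point, and to the second open question: what does each change of level do to the barrier? Take the single points one at a time. For the first, in electronic energy in the gas phase, the change from B3LYP-D3(BJ)/def2-SVP to M06-2X/6-31G(d)//B3LYP-D3(BJ)/def2-SVP moves the barrier, counted from the reactant at its lowest located minimum, by 0.3 kcal/mol: the two values count as about the same. For the second, in electronic energy in the gas phase, the change from B3LYP-D3(BJ)/def2-SVP to PBE0-D3(BJ)/def2-TZVP//B3LYP-D3(BJ)/def2-SVP moves the barrier, counted from the reactant at its lowest located minimum, by 0.1 kcal/mol: the two values count as about the same. For the third, in electronic energy in the gas phase, the change from B3LYP-D3(BJ)/def2-SVP to ωB97X-D/def2-TZVP//B3LYP-D3(BJ)/def2-SVP moves the barrier, counted from the reactant at its lowest located minimum, by 0.4 kcal/mol: the two values count as about the same.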